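`CCC/[C:8]([CH-:5][N+:9]#[C:3]C)=[N:7]\C`

A methyl group sits on C3, a second methyl group on N7, a propyl group on C8 and a single hydrogen on C5 in the reaction drawn as `CCC/[C:8]([CH-:5][N+:9]#[C:3]C)=[N:7]\C>>CCC[c:8]1[cH:5][n:9][c:3](C)[n:7]1C`. The step drawn here, read from left to right, is a ring closure of a C-imidoyl nitrile ylide to an imidazole. The reactant holds the reacting atoms in an open chain of five atoms, running C3, N9, C5, C8, N7, with C3 and N7 at its two ends. C3 is joined to N9 by a triple bond, and N9 carries the formal positive charge. N9 is bonded to C5, which carries the formal negative charge. The two formal charges stand on neighbouring atoms, and the molecule as a whole is neutral. C5 is joined to C8 by a single bond, and C8 is joined to N7 by a double bond. N9 bears no group of its own; its only neighbours are C3 and C5. One bond forms in this step: C3-N7, which joins the two ends of the chain. No bond breaks. The other three changes lie along the chain. C5-C8 rises to a double bond, and C8-N7 drops to a single bond. C3-N9 is a triple bond in the reactant and a double bond in the product, when the ring is written with localised bonds. The product is a neutral five-membered ring with no formal charges. In it, C3 keeps its methyl group and now bears two ring nitrogens, and N7 bears its methyl group and two ring carbons. Gas phase, electronic energies, barriers from the reactant at its lowest located minimum; the geometries come from B3LYP-D3(BJ)/def2-SVP. Between M06-2X/def2-TZVP and ωB97M-V/def2-TZVP this step's barrier moves by -1.9 kcal/mol: from 3.6 kcal/mol to 1.7 kcal/mol. Among the 40 steps of its class computed alike the median move is -1.4 kcal/mol; between -1.9 kcal/mol and +1.0 kcal/mol lie eight of ten: this step lies at the lower edge of that span. A next step of this class computed alike: its barrier at M06-2X/def2-TZVP plus the class's median, give or take 2.4 kcal/mol, is what to expect at ωB97M-V/def2-TZVP: it held in eight of ten or more of these steps. This step's own sum, 2.2 kcal/mol, misses its barrier at ωB97M-V/def2-TZVP by 0.5 kcal/mol: within the allowance; with nothing added the two barriers lie 1.9 kcal/mol apart; this step is itself among the 40 steps counted.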